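In `CC(C)(C)O[C:9]([O:7][CH2:3][C:8]#[CH:6])=[CH2:2]>>CC(C)(C)O[C:9](=[O:7])[CH2:2][CH:6]=[C:8]=[CH2:3]`, the bond to be made is C2-C6 and the bond to be broken is O7-C3. As drawn, from left to right, this step is a propargyl Claisen-type [3,3]-sigmatropic rearrangement to an allene. The reactant `[CH:6]#[C:8][CH2:3][O:7][C:9](=[CH2:2])OC(C)(C)C` is a ketene acetal: C9 is joined to a tert-butoxy oxygen, to O7 and, by a double bond, to the methylene carbon C2. O7 links C9 to the methylene carbon C3, and C3 is bonded to C8, which is joined by a triple bond to the terminal carbon C6, the bearer of one hydrogen. The atoms C2, C9, O7, C3, C8 and C6 make up an open chain in the reactant, with C2 and C6 as its two ends and O7-C3 as its middle bond. At the saddle point these six reacting atoms form a ring. The new C2-C6 bond joins the two ends of the chain. C9-O7 rises to a double bond, and C2-C9 drops to a single bond. C3-C8 rises to a double bond, and the C8-C6 triple bond drops to a double bond. No hydrogen changes its carbon in this step: C2 and C3 keep two each, and C6 keeps one. The tert-butoxy group stays on C9, and none of its bonds stands among those that change. The product `[CH2:3]=[C:8]=[CH:6][CH2:2][C:9](=[O:7])OC(C)(C)C` is a tert-butyl ester: C9 now bears O7 as a carbonyl oxygen, and the methylene carbon C2 links C9 to C6, the end of a new allene unit running through C8 to C3. Neither molecule holds a ring as drawn. The geometries come from B3LYP-D3(BJ)/def2-SVP; the barriers, electronic energies in the gas phase, count from the reactant at its lowest located minimum. 26.7 kcal/mol at M06-2X/def2-TZVP, 25.6 kcal/mol at ωB97M-V/def2-TZVP: this step's barrier moves by -1.1 kcal/mol between the two. That move has a median of -1.3 kcal/mol in its class (177 steps computed alike) and runs from -1.8 kcal/mol to -0.9 kcal/mol in eight of ten: this step lies inside that span. In eight of ten or more of these steps the class's median, added to the barrier at M06-2X/def2-TZVP, gave the barrier at ωB97M-V/def2-TZVP to within 0.5 kcal/mol: on a next step of the class computed alike allow for that much. For this step the sum is 25.4 kcal/mol and the barrier at ωB97M-V/def2-TZVP 25.6 kcal/mol: 0.2 kcal/mol apart, within the allowance; without the median added the miss is 1.1 kcal/mol; this step is one of the 177 steps counted.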